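For the step `CCC[C@@:3](CC)([C:8](=[O:10])[O-:5])[N+:2](=[O:1])[O-:4]>>CCC[C:3](CC)=[N+:2]([O-:1])[O-:4].[C:8](=[O:10])=[O:5]`, how high is the barrier, how long is C8-C3 at the transition state, and where along the path does that transition state stand?

The forecaster could see the structures, the bonds that change, the level and the medium, but it could see no number of the calculation. The step drawn here, read from left to right, is a loss of carbon dioxide from a nitroacetate anion. On the left, C3 carries a propyl group, an ethyl group, the nitro group through N2 and the carboxylate group through C8. The carboxylate group has O10 doubly bonded to C8 and a formal negative charge on O5. On the right stand `CCC[C:3](CC)=[N+:2]([O-:1])[O-:4]` and `[O:10]=[C:8]=[O:5]`. C8-C3 breaks. O5-C8 rises to a double bond. C3-N2 rises to a double bond, and N2-O1 drops to a single bond. In the drawn product, N2 carries O1 and O4, each with a formal negative charge.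

The forecaster reasoned that C8-C3 would stretch heterolytically, with C8 leaving as carbon dioxide and the electron pair staying on C3. It thought that the nitro group would be an excellent sink for that pair. It reasoned that C3 would therefore never carry a free carbanion. Charge spread over O1 and O4 should lower the transition state relative to the carboxylate. The forecaster expected a further push from C3 itself, a fully substituted carbon that should flatten toward trigonal geometry as C8 departs. It also thought that the alkyl groups would mildly stabilise the developing carbon-nitrogen double bond. The forecaster inferred a figure for the barrier from these effects. The forecaster pictured C8-C3 as stretched at the saddle point, with the carboxylate group bending toward linearity and C3 partly planar. It inferred a length for C8-C3 from that picture. Bond length and charge redistribution should both stand roughly midway between reactant and product. The forecaster concluded that the transition state would be central.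

Now to the calculation, one question at a time. To begin with the energies, unless something else is named, an energy here is an electronic energy at ωB97M-V/def2-TZVP on geometries from B3LYP-D3(BJ)/ma-def2-SVP (with p functions on hydrogen) in a conductor-like polarizable continuum model of water and a barrier is counted from the minimum at the reactant end of the path; the geometries were optimised in that medium too. The path runs over a saddle point with a single imaginary frequency of 340i cm-1. The climb to that saddle point comes out as a 19.3 kcal/mol barrier above the minimum at the reactant end of the path, in electronic energy at ωB97M-V/def2-TZVP//B3LYP-D3(BJ)/ma-def2-SVP (with p functions on hydrogen) in a conductor-like polarizable continuum model of water. The blind forecast of 18.0 kcal/mol for the barrier in electronic energy above the minimum at the reactant end of the path at ωB97M-V/def2-TZVP//B3LYP-D3(BJ)/ma-def2-SVP (with p functions on hydrogen) in a conductor-like polarizable continuum model of water turned out 1.3 kcal/mol too low, which counts as a hit. Across the whole step the calculation has a reaction energy that comes to 13.3 kcal/mol between the minima at the two ends of the path, in electronic energy at ωB97M-V/def2-TZVP//B3LYP-D3(BJ)/ma-def2-SVP (with p functions on hydrogen) in a conductor-like polarizable continuum model of water.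

The second question concerns the breaking bond. The optimised structures have C8-C3 measuring 1.59 Å at the reactant end of the path and C8-C3 measuring 2.33 Å at the transition state. The forecast of 2.10 Å for C8-C3 turned out 0.23 Å too short.

The look of the transition state is the third question, and it needs bond orders and charges: the charges are IAO charges and the bond orders are of Wiberg's kind, in the IAO basis, at B3LYP-D3(BJ)/ma-def2-SVP (with p functions on hydrogen). The breaking bond appears as C8-C3 with a bond order of 0.20 at the transition state. Around C8, the two carbon-oxygen bonds stand as O5-C8 with a bond order of 1.80 and C8-O10 with a bond order of 1.80. Around N2, the calculation has C3-N2 with a bond order of 1.28, N2-O1 with a bond order of 1.24 and N2-O4 with a bond order of 1.25. For the atoms of the breaking bond, the charges come in pairs, beginning with C8 with a charge of 0.51 e at the reactant end of the path and C8 with a charge of 0.62 e at the transition state. Its partner atom shows C3 with a charge of 0.03 e at the reactant end of the path and C3 with a charge of -0.05 e at the transition state. Along the path the bonds change in one stage. C8-C3 stands at 77% of its change in bond order at the transition state. The blind forecast that the transition state would be central does not hold: the transition state is late.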